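`C[N+:5](C)([CH2:4][CH:7]=[CH2:6])[CH-:9][c:2]1ncco1`

The bonds to be made and broken are C6-C9, which forms, and C4-N5, which breaks, in the reaction `C[N+:5](C)([CH2:4][CH:7]=[CH2:6])[CH-:9][c:2]1ncco1>>C[N:5](C)[C@H:9]([CH2:6][CH:7]=[CH2:4])[c:2]1ncco1`. The step drawn here, read from left to right, is a [2,3]-sigmatropic rearrangement of an allylic sulfonium or ammonium ylide. The reactant `[CH2:6]=[CH:7][CH2:4][N+:5](C)(C)[CH-:9][c:2]1ncco1` is an allylic ammonium ylide. Its nitrogen N5 carries a formal positive charge and four carbon substituents: two methyl groups, the allylic methylene C4, and C9. C9 carries a formal negative charge and one hydrogen, and it is bonded to C2 of an oxazole ring, the ring carbon between the ring oxygen and the ring nitrogen. The allyl unit runs from C4 through C7 to the terminal methylene C6, with the double bond at C6-C7. In the step, C6-C7 drops to a single bond and C7-C4 rises to a double bond. The product `[CH2:4]=[CH:7][CH2:6][C@H:9]([c:2]1ncco1)[N:5](C)C` is a neutral tertiary amine in which C9 is a stereocentre bearing hydrogen, N5, C2 and C6, and C4 is the terminal methylene of a new alkene.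

The two barriers told here count from the reactant at its lowest located minimum; in this class one molecule passes through the saddle point; all at B3LYP-D3(BJ)/def2-SVP in the gas phase, the geometries and harmonic frequencies too. To the electronic barrier is added the change in zero-point energy, the energy that a molecule's vibrations keep even at absolute zero. The electronic barrier of this step, 7.1 kcal/mol, becomes 5.9 kcal/mol with zero-point energy: the correction amounts to -1.2 kcal/mol. 67 of this class's steps give a median correction of -0.9 kcal/mol; their middle four fifths span -1.5 kcal/mol to -0.6 kcal/mol; the step told here lies inside that range. Expect a further step's barrier with zero-point energy to be its electronic barrier less 0.9 kcal/mol, with a margin of 0.6 kcal/mol, as in at least four of five counted steps of the class. For this step the median correction gives 6.2 kcal/mol, the computed barrier 5.9 kcal/mol: a gap of 0.3 kcal/mol, inside the margin.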